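`Cc1cccc2c1nc([CH:9]=[O:8])n2Cc1c(F)cccc1F.[FeH2:6]<-1<-2(<-[C-]#[O+])<-[P:4](CC[NH:5]2CC[P:3]1(C)C)(C)C`

Next to Fe6 sit the hydrogens H6a and H6b, the phosphorus atoms P3 and P4, and the nitrogen N5, which also carries H5. Two-carbon bridges tie N5 to P3 and to P4, and each bridge closes a five-membered ring through Fe6. The partner is an aldehyde on a benzimidazole, with a methyl group on the benzene ring and a difluorobenzyl group on a ring nitrogen; C9 is the aldehyde carbon and O8 its oxygen. The step, with this benzimidazole aldehyde as partner, reads: `Cc1cccc2c1nc([CH:9]=[O:8])n2Cc1c(F)cccc1F.[FeH2:6]<-1<-2(<-[C-]#[O+])<-[P:4](CC[NH:5]2CC[P:3]1(C)C)(C)C>>Cc1cccc2c1nc([CH2:9][O-:8])n2Cc1c(F)cccc1F.[FeH+:6]<-1<-2(<-[P:4](C)(CC[NH:5]2CC[P:3]1(C)C)C)<-[C-]#[O+]`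

The ligands of Fe6 at the start include carbon monoxide and an amine pincer with two dimethylphosphino arms. The drawing shows a hydride transfer from iron to a carbonyl carbon, which gives an ion pair. As drawn, C9-H6b forms while Fe6-H6b breaks. Both geometries and energies were obtained with a neural network potential named OrbMol v2. The atoms to watch are H6b, C9, O8 and H5, and the drawing leaves several matters open.

In what form do the partners begin? The two drawn molecules form one complex at the start. This is a single step of the cycle, from a complex treated as already formed. Which spin state applies? The complex was taken as a singlet throughout. Which lengths can be given for the three points? Bond lengths at the start and the end are left out, as too few were checked.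

How does the saddle look? C9-H6b is 1.61 Å at the saddle point, while Fe6-H6b measures 1.63 Å in the transition structure. O8···H5 is 1.89 Å at the saddle, and at the transition state N5-H5 is 1.03 Å. O8-C9 stands at 1.24 Å in the transition state. What holds the framework around the metal there? At the transition state Fe6-N5 is 2.07 Å, and Fe6-H6a measures 1.54 Å at the transition state. Fe6-P3 is 2.18 Å in the transition structure, and Fe6-P4 is 2.19 Å at the transition state.

What becomes of H6b in the product form? The drawing leaves it out, but at the end H6b is still held by Fe6 as well. What becomes of H5 and of the charged partners? At the end H5 is still on N5 and holds O8, and the two ions lie together as a pair.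

How much energy does the step take? OrbMol v2 approximates ωB97M-V/def2-TZVPD; a small network taught at this level on like steps corrected its electronic energies. Electronic energies include no zero-point energy, and a hydrogen moves in this step. Values are gas-phase electronic energy, counted from the starting minimum. The path passes through a saddle point 2.2 kcal/mol above the start. The start is one located arrangement of the partners, in one conformer, which need not be the lowest. The second minimum sits 1.3 kcal/mol below the first. The product form faces a barrier of 3.5 kcal/mol for the way back. In one direction, forward or back, the barrier lies near the error of the method.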